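Two molecules stand in front of me, the substrate and the pyranone proline enamine: `C1CC([C@@H](OC)[C@H]([C@]2(O[C@H]2CC=C(C)C)C)[C@]1([CH:9]=[O:6])O)=O.O1CC[C:4]([N:5]2CCC[C@H]2[C:3](=O)[OH:2])=[CH:1]C1>>O1[C@@](C)([C@@H]1CC=C(C)C)[C@H]1[C@@H](C(CC[C@]1(O)[C@@H:9]([C@@H:1]1COCC/[C:4]1=[N+:5]1/CCC[C@H]1[C:3]([O-:2])=O)[OH:6])=O)OC`

The forecaster pictured a compact cyclic transition state. It thought the acid would be held close by the ring.

The change drawn is an addition of a proline enamine to an aldehyde.

I read the drawing before I go on. C9 is the aldehyde carbon and O6 is its oxygen. C1 is the enamine carbon, double-bonded to C4, and C4 carries N5. H2 sits on O2 of the carboxylic acid. C9-C1 forms, O6-H2 forms and H2-O2 breaks. C4-C1 becomes single. N5-C4 rises to a double bond. C9-O6 turns into a single bond. In the product N5 carries the positive charge and O2 the negative one. I commit to that reading.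

Now the forecaster's reasons. The forecaster judged the aldehyde fairly electrophilic. It reasoned that the hydroxyl group on the alpha carbon would withdraw electron density. It expected the quaternary carbon beside C9 to make the approach harder. The forecaster argued that charge separation would be poorly supported in the gas phase. It concluded that the proton should move substantially at the transition state. The forecaster expected the acid to activate the carbonyl well. It expected a further cost from the entropy lost as the two partners tighten. The forecaster reasoned that these items should add up to its figure for the barrier. The forecaster judged the product relatively unfavourable. It reasoned that the transition state should lie somewhat toward the product. It expected C9-C1 to have a length typical of enamine additions to activated carbonyls. It expected H2-O2 to be stretched to a point between a normal acid bond and a fully shared position.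

Now I turn to the calculation. Behind both energies and geometries stands a neural network potential, OrbMol v2. Values are gas-phase free energy (298 K and 1 atm, low modes after Grimme), measured from the complex of the two partners. GFN2-xTB yielded the bond orders, of Wiberg's kind.

I take the height of the step. The computation returns a barrier that comes to 12.0 kcal/mol. The blind forecast of 14.0 kcal/mol for the barrier turned out 2.0 kcal/mol too high. The step as a whole comes with a reaction energy that comes to -2.7 kcal/mol from the first minimum to the last. At this level, and measured from the complex, the product comes out more favourable than the forecaster judged. The barrier starts from a single arrangement and conformer of the partners, and a lower one may exist.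

My next question is the new carbon-carbon bond. The saddle point has a C9-C1 distance of 2.07 Å at the saddle point. The guess of 2.03 Å for C9-C1 came out 0.04 Å too short. The product has C9-C1 of length 1.57 Å at the product end.

I stay with the carbon framework. The saddle point has a bond order of 0.39 for C9-C1 at the saddle point, a bond order of 1.35 for C4-C1 and a bond order of 1.37 for N5-C4. The two carbon-oxygen bonds in that structure have a bond order of 1.48 for C9-O6 and a bond order of 1.22 for O2-C3.

The proton remains. Its two bonds at the saddle point have a bond order of 0.12 for O6-H2 and a bond order of 0.71 for H2-O2. On the aldehyde side I write down O6-H2 measuring 1.54 Å at the saddle, and the product has O6-H2 at 1.00 Å in the path's last minimum. On the acid side the reactant has H2-O2 measuring 0.98 Å at the path's start, and the saddle point has H2-O2 at 1.02 Å in the transition state. The guess of 1.15 Å for H2-O2 proved 0.13 Å too long. The potential was built to copy ωB97M-V/def2-TZVPD. The energy of the saddle point was lowered by three tenths of a kcal/mol, to agree with DFT on related steps.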